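`COC/[CH:3]=[CH:1]/[CH:5]=[CH:9]/C.c1coc([CH:7]=[O:4])n1`

A methoxymethyl group on C3 and a methyl group on C9 mark the two ends of the diene in `COC/[CH:3]=[CH:1]/[CH:5]=[CH:9]/C.c1coc([CH:7]=[O:4])n1>>COC[C@H:3]1[CH:1]=[CH:5][C@@H:9](C)[O:4][C@@H:7]1c1ncco1`, and the aldehyde carbon C7 carries an oxazole ring beside its oxygen O4. Two bonds form, C3-C7 and C9-O4, and the product holds a six-membered ring. C1-C5 rises to a double bond, while C3-C1, C5-C9 and C7-O4 each drop to a single bond. At the transition state the reacting atoms form a ring of six atoms, and the arrangement is exo. The step drawn here, read from left to right, is a hetero-Diels-Alder reaction of a diene with a heterodienophile.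

From the structures one would expect the aldehyde to be a reluctant partner because its carbonyl pi bond should be strong and polar. The forecaster reasoned that the methoxymethyl and methyl groups would be mild donors. It judged that the oxazole ring would help the carbonyl group only modestly. The forecaster concluded that the climb should be a hard one. The forecaster reasoned that turning two pi bonds into two sigma bonds would release energy. It expected less release than in an all-carbon case because the carbonyl pi bond given up should be strong.

For the numbers that follow, the level is ωB97M-V/def2-TZVP//B3LYP-D3(BJ)/def2-SVP in the gas phase, the energies are given in electronic energy and a barrier is counted from the separated molecules, unless something else is named. The calculation gives a barrier of 19.2 kcal/mol at ωB97M-V/def2-TZVP//B3LYP-D3(BJ)/def2-SVP in the gas phase, in electronic energy, above the separated molecules. The blind forecast of 26.0 kcal/mol for the barrier in electronic energy above the separated molecules at ωB97M-V/def2-TZVP//B3LYP-D3(BJ)/def2-SVP in the gas phase lies 6.8 kcal/mol over the calculated value.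

The same saddle point carries other numbers as the kind of energy changes. Zero-point energy comes next, with a barrier of 21.1 kcal/mol at ωB97M-V/def2-TZVP//B3LYP-D3(BJ)/def2-SVP in the gas phase, in electronic energy with zero-point energy, above the separated molecules. The enthalpy entry is a barrier of 20.2 kcal/mol at ωB97M-V/def2-TZVP//B3LYP-D3(BJ)/def2-SVP in the gas phase, in enthalpy, above the separated molecules. Free energy then stands at a barrier of 35.1 kcal/mol at ωB97M-V/def2-TZVP//B3LYP-D3(BJ)/def2-SVP in the gas phase, in free energy (harmonic, 1 atm), above the separated molecules. A separate treatment of the low modes brings a barrier of 35.8 kcal/mol at ωB97M-V/def2-TZVP//B3LYP-D3(BJ)/def2-SVP in the gas phase, in free energy (low modes after Grimme, 1 atm), above the separated molecules. The standard state of a free energy for dissolved species is a fixed reference concentration of each species, in place of a fixed reference pressure. On that footing the saddle point has a barrier of 33.2 kcal/mol at ωB97M-V/def2-TZVP//B3LYP-D3(BJ)/def2-SVP in the gas phase, in free energy (harmonic, 1 M), above the separated molecules. The low-mode treatment on the same footing brings a barrier of 33.9 kcal/mol at ωB97M-V/def2-TZVP//B3LYP-D3(BJ)/def2-SVP in the gas phase, in free energy (low modes after Grimme, 1 M), above the separated molecules.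

The geometries can also be kept while the level is varied: one set of structures, the saddle point and the minima on both sides as optimised at B3LYP-D3(BJ)/def2-SVP, gives a barrier in electronic energy above the separated molecules in the gas phase of 14.8 kcal/mol at B3LYP-D3(BJ)/def2-SVP, 26.2 kcal/mol at B3LYP/6-31G(d), 19.2 kcal/mol at B3LYP-D3(BJ)/def2-TZVP, 19.9 kcal/mol at ωB97X-D/6-311+G(d,p) and 19.2 kcal/mol at ωB97M-V/def2-TZVP. Each of these levels can be set against the level of the geometry itself. Set against B3LYP-D3(BJ)/def2-SVP, B3LYP/6-31G(d)//B3LYP-D3(BJ)/def2-SVP raises the barrier, counted from the separated molecules, by 11.4 kcal/mol; both barriers are in electronic energy in the gas phase. In the same comparison, set against B3LYP-D3(BJ)/def2-SVP, B3LYP-D3(BJ)/def2-TZVP//B3LYP-D3(BJ)/def2-SVP raises the barrier, counted from the separated molecules, by 4.4 kcal/mol; both barriers are in electronic energy in the gas phase. Likewise, set against B3LYP-D3(BJ)/def2-SVP, ωB97X-D/6-311+G(d,p)//B3LYP-D3(BJ)/def2-SVP raises the barrier, counted from the separated molecules, by 5.1 kcal/mol; both barriers are in electronic energy in the gas phase.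

Continuum models of two solvents come last. At B3LYP-D3(BJ)/def2-SVP, in electronic energy, a conductor-like polarizable continuum model of acetonitrile in place of the gas phase raises the barrier, counted from the separated molecules, by 1.3 kcal/mol. Next, at B3LYP-D3(BJ)/def2-SVP, in electronic energy, the SMD (solvation model based on density) continuum model of acetonitrile in place of the gas phase raises the barrier, counted from the separated molecules, by 1.5 kcal/mol. For the other solvent, at B3LYP-D3(BJ)/def2-SVP, in electronic energy, a conductor-like polarizable continuum model of toluene in place of the gas phase moves the barrier, counted from the separated molecules, by 0.7 kcal/mol: the two values count as about the same. Finally, at B3LYP-D3(BJ)/def2-SVP, in electronic energy, the SMD (solvation model based on density) continuum model of toluene in place of the gas phase raises the barrier, counted from the separated molecules, by 1.4 kcal/mol.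

The step leads on to its product. The path has a -26.3 kcal/mol reaction energy at ωB97M-V/def2-TZVP//B3LYP-D3(BJ)/def2-SVP in the gas phase, in electronic energy, between the minima at the two ends of the path. It also has a -21.0 kcal/mol reaction energy at B3LYP-D3(BJ)/def2-SVP in the gas phase, in electronic energy, between the minima at the two ends of the path. The two sides have a -30.5 kcal/mol reaction energy at ωB97M-V/def2-TZVP//B3LYP-D3(BJ)/def2-SVP in the gas phase, in electronic energy, between the separate, relaxed molecules of the two sides. The blind forecast of -17.0 kcal/mol for the reaction energy in electronic energy between the separate, relaxed molecules of the two sides at ωB97M-V/def2-TZVP//B3LYP-D3(BJ)/def2-SVP in the gas phase lies 13.5 kcal/mol over the calculated value.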